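Bonds to make and break, read off `Fc1ccc([C:6]#[N+:5][CH2-:4])cc1.NC(=O)[CH:7]=[CH2:1]>>NC(=O)[C@@H:7]1[C:6](c2ccc(F)cc2)=[N:5][CH2:4][CH2:1]1`: C6-C7 and C4-C1 form, and none breaks. As drawn, from left to right, this step is a 1,3-dipolar cycloaddition of a nitrile ylide to an alkene. Left-hand molecule, the nitrile ylide: a chain of three heavy atoms, C6, N5 and C4. C6 is triple-bonded to N5 and carries a para-fluorophenyl group. N5 bears the formal plus charge. C4 is a methylene end, two hydrogens on it, and bears the formal minus charge. The partner is acrylamide, with its double bond between C7 and C1. C7 carries one hydrogen and the amide group; C1 is the alkene's methylene end, also with two hydrogens. Right-hand side: one uncharged molecule, a five-membered ring made of C7, C6, N5, C4 and C1, which makes it a cyclic imine. C6-C7 is the new bond between the aryl-bearing carbon of the ylide and the amide-bearing carbon of the alkene. C4-C1 is the new bond between the two methylene ends. C7-C1 drops to a single bond. The carbon-nitrogen triple bond of the ylide is drawn as a double bond in the ring, with C6 and N5 as its ends, and neither formal charge appears on this side. C6 has three neighbours in the product: the aryl ring, C7 and N5. C7 has four different substituents in the product, hydrogen, the amide group, C6 and C1, and the drawing gives it one definite configuration. All energies are electronic energies in the gas phase; reaction energies are differences between the separate, relaxed molecules of the two sides; both levels are run on one set of geometries, from B3LYP-D3(BJ)/def2-SVP. This step's reaction energy reads -63.8 kcal/mol at B3LYP/def2-SVP and -72.7 kcal/mol at B3LYP-D3(BJ)/def2-SVP: the reaction energy shifts by -8.9 kcal/mol. In this class, with 262 steps counted, shifts run from -9.0 kcal/mol to -6.1 kcal/mol in eight cases of ten, with a median of -7.4 kcal/mol; this step is among those counted and lies inside that span. With a further step of this class in hand, the class's rule gives that step's reaction energy at B3LYP-D3(BJ)/def2-SVP as the one at B3LYP/def2-SVP less 7.4 kcal/mol, usually to within 1.6 kcal/mol, as far as that span reaches from the median; the margin is on the shift between the two levels alone, not on how accurate either level is. Applied to this step, the rule turns -63.8 kcal/mol into -71.2 kcal/mol (less 7.4 kcal/mol), where B3LYP-D3(BJ)/def2-SVP gives -72.7 kcal/mol; the difference, 1.5 kcal/mol, is inside the margin.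

How often such an estimate holds was counted on some computed cases of the class; for further cases it may hold less often.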